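`CC(C)(C)[C:8]#[N+:4][N-:6]C.C[CH:5]=[CH2:7]`

The ring in which the bonds change has five atoms: C8, N4 and N6 of `CC(C)(C)[C:8]#[N+:4][N-:6]C` and C5 and C7 of `C[CH:5]=[CH2:7]`. As drawn, C8 and N4 share a triple bond, N4 carries a formal positive charge and N6 a formal negative charge. A tert-butyl group stands on C8 and a methyl group on N6. In the alkene, C5 carries a methyl group and C7 is a plain methylene end. The termini of the three-atom chain, C8 and N6, must each bond to one alkene carbon, with N4 staying between them, and there are two ways of pairing them. The substituted carbon at carbon path joins C8 to the methyl-bearing alkene carbon: `CC(C)(C)[C:8]#[N+:4][N-:6]C.C[CH:5]=[CH2:7]>>CC(C)(C)[C:8]1=[N:4][N:6](C)[CH2:7][C@H:5]1C`. Here C8-C5 forms and N6-C7 forms, giving `C[C@@H:5]1[CH2:7][N:6](C)[N:4]=[C:8]1C(C)(C)C`, and the ring runs C8, N4, N6, C7, C5. The substituted carbon at nitrogen path makes the opposite pairing: `CC(C)(C)[C:8]#[N+:4][N-:6]C.C[CH:5]=[CH2:7]>>CC(C)(C)[C:8]1=[N:4][N:6](C)[C@@H:5](C)[CH2:7]1`. Here C8-C7 forms and N6-C5 forms, giving `C[C@H:5]1[CH2:7][C:8](C(C)(C)C)=[N:4][N:6]1C`, and the ring runs C8, N4, N6, C5, C7. On both paths two bonds form, C8-N4 drops to a double bond and C5-C7 drops to a single bond. Each product holds a ring of five atoms, and the two differ in whether the methyl-bearing ring carbon is bonded to C8 or to N6. Bond orders are Wiberg bond orders in the IAO basis and charges are IAO charges, at B3LYP-D3(BJ)/def2-SVP. How far have the new bonds come at each transition state? How high is each barrier? Does either new bond run ahead of its partner, and how do the charges on the ring atoms compare between the two transition states? Take the substituted carbon at carbon path. C8-C5 has covered 26% of the way to its product bond order at the transition state of the substituted carbon at carbon path, and N6-C7 has covered 25% of the way to its product bond order. Now the substituted carbon at nitrogen path. C8-C7 has covered 24% of the way to its product bond order at the transition state of the substituted carbon at nitrogen path, and N6-C5 has covered 21% of the way to its product bond order. Energies come next. The setting, unless another is named: electronic energy, ωB97M-V/def2-TZVP//B3LYP-D3(BJ)/def2-SVP, the gas phase, with a barrier measured from the separated molecules. For the two saddle points, going from the substituted carbon at nitrogen path to the substituted carbon at carbon path raises the barrier in electronic energy above the separated molecules at ωB97M-V/def2-TZVP//B3LYP-D3(BJ)/def2-SVP in the gas phase by 2.1 kcal/mol, from 5.4 kcal/mol to 7.5 kcal/mol. With both numbers at hand, the substituted carbon at nitrogen path is favoured over the substituted carbon at carbon path, of the paths computed. Each ring closure ends at its own product. The reaction energy in electronic energy between the separate, relaxed molecules of the two sides at ωB97M-V/def2-TZVP//B3LYP-D3(BJ)/def2-SVP in the gas phase on the substituted carbon at carbon path, -69.0 kcal/mol, is higher than that on the substituted carbon at nitrogen path, -71.9 kcal/mol. Where on the path does each transition state lie? The transition state is early in both paths. Does one new bond run ahead of the other within a path? At the transition state of the substituted carbon at carbon path, C8-C5 and N6-C7 are about equally far along, and at the transition state of the substituted carbon at nitrogen path, C8-C7 and N6-C5 are about equally far along. The charges come next, beginning with the two termini of the chain. At C8, the charge on C8 at the transition state of the substituted carbon at nitrogen path, 0.02 e, and that at the transition state of the substituted carbon at carbon path, 0.00 e, are about the same. At N6, the charge on N6 at the transition state of the substituted carbon at nitrogen path, -0.24 e, is more negative than that at the transition state of the substituted carbon at carbon path, -0.21 e. C5 and C7 swap partners between the paths. At the saddle point they carry -0.15 e on C5 at the transition state of the substituted carbon at carbon path and -0.29 e on C7. For the other pairing, those two atoms carry -0.11 e on C5 at the transition state of the substituted carbon at nitrogen path and -0.32 e on C7. And at the level of the geometries? Finally, the barrier in electronic energy above the separated molecules at B3LYP-D3(BJ)/def2-SVP in the gas phase on the substituted carbon at nitrogen path, 1.8 kcal/mol, is lower than that on the substituted carbon at carbon path, 3.8 kcal/mol.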